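Start with what you can read off the drawing, `C=[CH:1]C.C[C:3](=O)[N:6](O)O>>C=[C:1](C)[C:3](C)=O.O[NH:6]O`: C1 is the inner alkene carbon, with a methyl group, H1 and a double bond to a methylene end, while C3 is a carbonyl carbon with a methyl group, and its third neighbour is N6, which bears two hydroxyl groups. Sorted by what happens to the bonds, this step stands with steps that start from two molecules, from a public data set, recomputed at one level, in which likewise a carbon-carbon bond forms, a hydrogen-nitrogen bond forms, a carbon-hydrogen bond breaks and a carbon-nitrogen bond breaks. The sorting looks at the changing bonds and at which of them share an atom, at nothing beyond in the molecules; the members hold up to 10 non-hydrogen atoms. Which molecules are these? The one holding C1 is propene. The one holding C3 is an amide of acetic acid, with both hydrogens of its nitrogen replaced by hydroxyl groups. Which bonds change? You have four to follow. On the propene side, the C1-H1 bond breaks. On the amide side, the N6-C3 bond breaks. Two new bonds join the fragments: C3-C1 forms between the two carbons, and N6-H1 forms between the nitrogen and the hydrogen of propene. At the saddle point, C1, H1, N6 and C3 form a ring of four atoms. What comes out? C1 now bears the acetyl group in place of H1, which gives a ketone with C3 on an alkene carbon. N6 now bears the former H1 in place of C3, beside its two hydroxyl groups. In this class two molecules meet at the saddle point; level, geometries and harmonic frequencies: B3LYP-D3(BJ)/def2-SVP, gas phase; both barriers count from the separated molecules. The energy that vibrations keep at absolute zero, the zero-point energy, differs between starting point and saddle point: that difference is added to the electronic barrier. This step's barrier: 56.0 kcal/mol in electronic energy, 54.4 kcal/mol with zero-point energy; the correction is -1.6 kcal/mol. The class is counted over 130 steps: their median correction is -1.6 kcal/mol, and four in five of them fall between -2.6 kcal/mol and -0.4 kcal/mol; the step told here lies inside that range. An estimate for a further step of the class: its electronic barrier with 1.6 kcal/mol taken off, give or take 1.2 kcal/mol; at least four counted steps in five bear that out. Checked on this step itself: 54.4 kcal/mol from the rule, 54.4 kcal/mol from the calculation, a distance of 0.0 kcal/mol, inside the margin.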